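The bond to be made in `C[N+:8]([CH-:7][C:3](OC(F)(F)F)=[CH2:4])=[CH2:5]>>C[N:8]1[CH:7]=[C:3](OC(F)(F)F)[CH2:4][CH2:5]1` is C5-C4; the three other changes, at N8-C5, C3-C4 and C7-C3, are changes of bond order. The step drawn here, read from left to right, is a 1,5-electrocyclisation of a C-vinyl azomethine ylide. No bond is broken outright in this step. The reacting atoms of the reactant form an open chain of five: C5, N8, C7, C3 and C4, with a methylene carbon at each end. C5 is joined by a double bond to N8, which carries a methyl group and the formal positive charge. N8 is also joined by a single bond to C7, a carbon with one hydrogen and the formal negative charge. C7 is bonded to C3, which bears the trifluoromethoxy group through its oxygen and is joined by a double bond to C4, the other methylene carbon. C5 and C4 carry only hydrogens beyond their bonds in the chain. The methyl group and the trifluoromethoxy group stand outside the chain, and neither has a bond that changes in this step. C5-C4 forms between the two methylene ends. C3-C4 drops to a single bond, N8-C5 drops to a single bond, and C7-C3 rises to a double bond. The new bond closes a five-membered ring in the product, `C[N:8]1[CH:7]=[C:3](OC(F)(F)F)[CH2:4][CH2:5]1`, which is neutral. N8 now bears three single bonds, C7 and C3 are the alkene carbons of the ring, with the trifluoromethoxy group on C3, and C4 and C5 are ring methylene carbons. Both barriers are electronic energies in the gas phase, counted from the reactant at its lowest located minimum, on geometries from B3LYP-D3(BJ)/def2-SVP. 10.8 kcal/mol at B3LYP-D3(BJ)/def2-SVP, 10.1 kcal/mol at ωB97M-V/def2-TZVP: this step's barrier moves by -0.7 kcal/mol between the two. In its class, 93 steps computed alike, the same change comes to -1.6 kcal/mol in the median and to between -1.9 kcal/mol and -0.6 kcal/mol in eight of ten: this step lies inside that span. For a next step of this class computed alike: add the class's median to the barrier at B3LYP-D3(BJ)/def2-SVP and allow for 1.0 kcal/mol: in eight of ten or more of these steps the sum lay that near the barrier at ωB97M-V/def2-TZVP. On this step itself 10.8 kcal/mol with the median added gives 9.2 kcal/mol, 0.9 kcal/mol from the 10.1 kcal/mol at ωB97M-V/def2-TZVP: within that allowance; taken as it is, the barrier at B3LYP-D3(BJ)/def2-SVP misses that at ωB97M-V/def2-TZVP by 0.7 kcal/mol; this step is one of the 93 steps counted.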